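Take `COC(=O)C[N+:3](=[CH2:5])[CH-:8]/[CH:9]=[C:1](/C)[CH3:10]>>COC(=O)C[N:3]([CH3:5])/[CH:8]=[CH:9]\[C:1](C)=[CH2:10]`: H10-C5 forms and H10-C10 breaks. What else does the drawing demand of the heavy atoms? N3-C5 drops to a single bond, and C1-C9 drops to a single bond. C10-C1 rises to a double bond, and C9-C8 rises to a double bond.

The step drawn here, read from left to right, is a [1,6] shift of hydrogen from a methyl group, cis to the dipole on the far carbon of the vinyl group, to the methylene end of a vinyl azomethine ylide, giving an N-methyl-1-aminodiene.

Check that against the structures. In the reactant C5 is a methylene group on N3, and in the product it is a methyl group on N3. C10 is a methyl group on C1 in the reactant and a methylene end in the product. The ester arm on N3 is drawn alike on both sides.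

A barrier is always a barrier at some level, so the first thing to pin down is where the geometry comes from. The saddle point and the minima on both sides were optimised at B3LYP-D3(BJ)/def2-SVP, and every other level named here is a single point on those geometries. What has to be known next? How much does each change of level shift the barrier, how high is the barrier at each level, and what reaction energy goes with each?

One convention comes ahead of any number: energies are given in electronic energy at B3LYP-D3(BJ)/def2-SVP in the gas phase and a barrier is counted from the reactant at its lowest located minimum, unless something else is named.

Start with the shifts, and start with the single point that keeps the geometry's own structures and takes the first of the other levels. In electronic energy in the gas phase, the change from B3LYP-D3(BJ)/def2-SVP to M06-2X/6-311+G(d,p)//B3LYP-D3(BJ)/def2-SVP raises the barrier, counted from the reactant at its lowest located minimum, by 1.3 kcal/mol. What happens with the other basis set? In electronic energy in the gas phase, the change from B3LYP-D3(BJ)/def2-SVP to M06-2X/def2-TZVP//B3LYP-D3(BJ)/def2-SVP raises the barrier, counted from the reactant at its lowest located minimum, by 2.5 kcal/mol. The next question concerns a further level on the same geometries. In electronic energy in the gas phase, the change from B3LYP-D3(BJ)/def2-SVP to PBE0-D3(BJ)/def2-TZVP//B3LYP-D3(BJ)/def2-SVP moves the barrier, counted from the reactant at its lowest located minimum, by 0.3 kcal/mol: the two values count as about the same. One level remains to be asked about. In electronic energy in the gas phase, the change from B3LYP-D3(BJ)/def2-SVP to ωB97X-D/def2-SVP//B3LYP-D3(BJ)/def2-SVP lowers the barrier, counted from the reactant at its lowest located minimum, by 1.4 kcal/mol.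

Shifts are differences, and a careful reader also wants the values behind them. Taken in the same order, with the geometry's own level at the head, the barrier in electronic energy above the reactant at its lowest located minimum in the gas phase, always with the saddle point and the minima on both sides as optimised at B3LYP-D3(BJ)/def2-SVP, comes to 3.9 kcal/mol at B3LYP-D3(BJ)/def2-SVP, 5.2 kcal/mol at M06-2X/6-311+G(d,p), 6.4 kcal/mol at M06-2X/def2-TZVP, 4.2 kcal/mol at PBE0-D3(BJ)/def2-TZVP and 2.5 kcal/mol at ωB97X-D/def2-SVP.

Now the other end of the step: what energy separates the product from the reactant at each level? The geometry's own level comes with a -23.9 kcal/mol reaction energy between the reactant and the product, each at its lowest located minimum, in electronic energy at B3LYP-D3(BJ)/def2-SVP in the gas phase. The next single point has a -28.7 kcal/mol reaction energy between the reactant and the product, each at its lowest located minimum, in electronic energy at M06-2X/6-311+G(d,p)//B3LYP-D3(BJ)/def2-SVP in the gas phase. The one after it has a -27.6 kcal/mol reaction energy between the reactant and the product, each at its lowest located minimum, in electronic energy at M06-2X/def2-TZVP//B3LYP-D3(BJ)/def2-SVP in the gas phase. Then comes a -23.5 kcal/mol reaction energy between the reactant and the product, each at its lowest located minimum, in electronic energy at PBE0-D3(BJ)/def2-TZVP//B3LYP-D3(BJ)/def2-SVP in the gas phase. The remaining value is a -29.2 kcal/mol reaction energy between the reactant and the product, each at its lowest located minimum, in electronic energy at ωB97X-D/def2-SVP//B3LYP-D3(BJ)/def2-SVP in the gas phase.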